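`FC(F)(F)[c:1]1nc[cH:3][n:7][n:8]1.COC(=O)CC[C:2]#[CH:4]`

Two bonds have to form, C1-C2 and C3-C4, and two have to break, C1-N8 and N7-C3. Check that against the drawing: `FC(F)(F)[c:1]1nc[cH:3][n:7][n:8]1.COC(=O)CC[C:2]#[CH:4]>>COC(=O)CC[c:2]1[c:1](C(F)(F)F)nc[cH:3][cH:4]1.[N:7]#[N:8]`.

On the left, a six-membered ring carries three nitrogens and a trifluoromethyl group. C1 bears the trifluoromethyl group and is bonded to N8. C3 is bonded to N7, and N7 to N8, so N7 and N8 sit side by side in the ring. C2 and C4 are the two ends of the triple bond of the alkyne: C2 carries the chain that ends in the ester group, C4 carries a hydrogen. Join C1 to C2 and C3 to C4, cut C1-N8 and N7-C3, and the new ring holds C1, C2, C4 and C3, with the trifluoromethyl group on C1 next to the chain on C2, while N7 and N8 leave as dinitrogen. The drawing shows two ends and nothing between them.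

As drawn, from left to right, this step is a Diels-Alder reaction of a triazine or pyridazine with an alkyne in which dinitrogen leaves in the same kinetic step. From the saddle point the path followed at this level leads down to the aromatic ring and dinitrogen and passes the bicyclic adduct's geometry without stopping at a minimum.

Before any number is believed, its terms must be fixed. Here, unless the sentence names something else, read every energy as electronic energy at B3LYP-D3(BJ)/def2-SVP in the gas phase and every barrier as measured from the complex of the two partners. Likewise, bond orders are Wiberg bond orders in the IAO basis and charges are IAO charges.

How high, then, is the saddle point on this path? The calculation gives a barrier of 26.5 kcal/mol above the complex of the two partners, in electronic energy at B3LYP-D3(BJ)/def2-SVP in the gas phase. Beside it stands a barrier of 28.7 kcal/mol above the complex of the two partners, in electronic energy at ωB97M-V/def2-TZVP//B3LYP-D3(BJ)/def2-SVP in the gas phase.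

Where does the transition state lie on the path? The transition state lies at 15% of the stretch of the path in which the bonds change.

What share of their change in bond order do C1-C2, C3-C4, C1-N8 and N7-C3 show at that transition state? At the transition state the four forming and breaking bonds stand, on average, at 19% of their change in bond order; under 40% counts as early and over 60% as late, so it is early; the per cent of the stretch measures something else, the place on the way.

Between C1-N8 and N7-C3, which is further along there? At the transition state, N7-C3 and C1-N8 are about equally far along.

How long and how strong are C1-C2 and C3-C4 once the path is past the transition state? At 26% of the stretch of the path in which the bonds change, the electronic energy at B3LYP-D3(BJ)/def2-SVP in the gas phase is 18.1 kcal/mol above the complex of the two partners, with C1-C2 at 2.15 Å (bond order 0.53), C3-C4 at 1.83 Å (0.71), C1-N8 at 1.41 Å (1.11), N7-C3 at 1.44 Å (1.07).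

Now a pointed question for all four bonds: do they change together or one after the other? Along the path C1-C2 changes before C1-N8, and along the path N7-C3 lags behind C3-C4.

Is either of the two breaking bonds ahead of the other along the path? Along the path C1-N8 and N7-C3 change together.

Where is C1-N8 half changed, and where N7-C3? C1-N8 is half changed at 69% of the stretch of the path in which the bonds change, and N7-C3 is half changed at 69% of that stretch.

What is left of C1-N8 and N7-C3 at the last point of that stretch? At 100% of the stretch of the path in which the bonds change, the electronic energy at B3LYP-D3(BJ)/def2-SVP in the gas phase is 65.8 kcal/mol below the complex of the two partners, with C1-C2 at 1.42 Å (bond order 1.28), C3-C4 at 1.41 Å (1.37), C1-N8 at 2.27 Å (0.09), N7-C3 at 2.35 Å (0.08).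

The path goes on beyond the point at 100% of that stretch: the energy there is still 29.3 kcal/mol above the minimum at the product end of the path. The calculation closes with a reaction energy of -95.1 kcal/mol between the minima at the two ends of the path, in electronic energy at B3LYP-D3(BJ)/def2-SVP in the gas phase.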